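How far along its path does the saddle point of this loss of dinitrogen lie, and does this step go with the others of its class?

Begin with what the drawing offers, the groups on and next to the reacting atoms, and here is the step as drawn: `CC1(C)C[C@@:6]2(C)[N:3]=[N:4][C@@H:5]1[N:9]=[N:7]2>>CC1(C)C[C:6](C)=[N:3][N:4]=[CH:5]1.[N:9]#[N:7]`. The two carbons that give up a nitrogen are C5 and C6, and they are substituted differently. C6 carries a methyl group and has a methylene group as its carbon neighbour. It holds no hydrogen. C5 carries one hydrogen, and its carbon neighbour is a quaternary ring carbon with two methyl groups on it. That quaternary carbon and the methylene group are bonded to each other, and they make up the all-carbon bridge between C5 and C6. The two remaining bridges are pairs of nitrogens. N3 and N4 are joined by a double bond, with N3 on C6 and N4 on C5. N7 and N9 are joined by a double bond, with N7 on C6 and N9 on C5. The reactant thus has three bridges of two atoms each between its two bridgehead carbons.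

As drawn, from left to right, this step is a retro-Diels-Alder loss of dinitrogen from the bicyclic adduct of an azine and an alkene.

Now go through the bonds. Two bonds break: C6-N7 and N9-C5. The nitrogen pair that loses these bonds leaves as a free molecule of dinitrogen, and N7-N9 rises to a triple bond. The other nitrogen pair stays in the organic product. C6-N3 rises to a double bond. C5-N4 rises to a double bond. N4-N3 drops to a single bond. The cyclic product is a six-membered ring of two nitrogens and four carbons. The substituents stay where they were: the methyl group on C6, the hydrogen on C5, and the two methyl groups on the quaternary carbon. No hydrogen moves in this step.

How far have C6-N7 and N9-C5 come at the saddle point, and where does that place stand among the steps of the class?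

Counted from the minimum at the reactant end of the path, the energies are electronic, at B3LYP-D3(BJ)/def2-SVP in the gas phase; how far a bond has come is measured by the share made of its change in Wiberg bond order from end to end of the path. The barrier comes to 9.8 kcal/mol, the reaction energy to -35.3 kcal/mol. At the saddle point C6-N7 measures 1.85 Å (bond order 0.53) and N9-C5 measures 1.79 Å (bond order 0.59). There the two breaking bonds have come 43% of their way on the mean; in its class, 376 steps computed alike, the median is 39% and eight of ten lie between 36% and 42%: this step lies at the upper edge of that span, within a point of its end. Of these steps the half with a reaction energy of -35.3 kcal/mol or under has its saddle points at a median of 38%, the other half at 39%: within a point of each other: in this class the two halves do not part; this step is of the more downhill half. The 167 classes computed alike, cut in three by their median reaction energies: in the most downhill third (-107.9 kcal/mol to -35.0 kcal/mol) the classes' saddle points lie at a median of 26%, in the middle third at 39%, in the third at the uphill end (-7.8 kcal/mol to +38.4 kcal/mol) at 51%; this step's class, at -35.3 kcal/mol, is of the first third; for related steps textbooks know this direction, the more downhill the earlier the saddle point, as the Hammond postulate. On a next step of this step's class allow for 3 points to either side of the class's median: eight of ten or more of its steps lie within that.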